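I start with the drawing: `COC(=O)[C:7]([C:9](C(C)(C)C)=[CH2:8])=[N+:2]=[N-:1]>>COC(=O)[C:7]1=[C:9](C(C)(C)C)[CH2:8][N:1]=[N:2]1`. C7 carries the ester group and the diazo group. C9 sits next to it and carries the tert-butyl group. C8 is the methylene end of the alkene, double-bonded to C9. N1 is the terminal nitrogen of the diazo group. The new bond has to be C8-N1, and nothing breaks. C8-C9 drops to a single bond. C9-C7 rises to a double bond, and C7-N2 drops to a single bond. The product as drawn holds a five-membered ring.

As drawn, from left to right, this step is a 1,5-electrocyclisation of a vinyldiazo compound to a 3H-pyrazole.

What would someone make of this from the structures alone? The forecaster reasoned that C8 would have to turn toward N1 for the ring to close. The forecaster expected that turn to put the tert-butyl group on the same side as the ester group. It thought this would add to the barrier. It reasoned that the ester group would help by conjugating with C7. For the reaction energy, the forecaster reasoned that consuming the high-energy diazo unit would release energy. It thought the tert-butyl and ester groups, cis on the new double bond, would cost some energy back. It concluded that the step should be exothermic but not enormously so.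

Now I want a height for the climb, and I fix my convention before I take one. Energies are given in electronic energy at ωB97M-V/def2-TZVP//B3LYP-D3(BJ)/def2-SVP in the gas phase, unless something else is named, and a barrier is counted from the reactant at its lowest located minimum.

The calculation gives a barrier of 27.4 kcal/mol in electronic energy above the reactant at its lowest located minimum at ωB97M-V/def2-TZVP//B3LYP-D3(BJ)/def2-SVP in the gas phase. On the height of the climb: the blind forecast of 21.0 kcal/mol for the barrier in electronic energy above the reactant at its lowest located minimum at ωB97M-V/def2-TZVP//B3LYP-D3(BJ)/def2-SVP in the gas phase was 6.4 kcal/mol too low.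

I hold that saddle point and change the kind of energy, one kind at a time. Next comes a barrier of 26.8 kcal/mol in electronic energy with zero-point energy above the reactant at its lowest located minimum at ωB97M-V/def2-TZVP//B3LYP-D3(BJ)/def2-SVP in the gas phase. Then I reach a barrier of 26.0 kcal/mol in enthalpy above the reactant at its lowest located minimum at ωB97M-V/def2-TZVP//B3LYP-D3(BJ)/def2-SVP in the gas phase. The harmonic treatment brings a barrier of 28.1 kcal/mol in free energy (harmonic, 1 atm) above the reactant at its lowest located minimum at ωB97M-V/def2-TZVP//B3LYP-D3(BJ)/def2-SVP in the gas phase. The low modes get their own treatment in a barrier of 27.5 kcal/mol in free energy (low modes after Grimme, 1 atm) above the reactant at its lowest located minimum at ωB97M-V/def2-TZVP//B3LYP-D3(BJ)/def2-SVP in the gas phase.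

The standard state of a free energy says at which concentration a dissolved species is counted, or at which pressure a gas. Changing it, I write down a barrier of 27.5 kcal/mol in free energy (low modes after Grimme, 1 M) above the reactant at its lowest located minimum at ωB97M-V/def2-TZVP//B3LYP-D3(BJ)/def2-SVP in the gas phase.

Now I keep the geometries and change the method. The barrier in electronic energy above the reactant at its lowest located minimum in the gas phase, always with the saddle point and the minima on both sides as optimised at B3LYP-D3(BJ)/def2-SVP, comes to 25.8 kcal/mol at B3LYP-D3(BJ)/def2-SVP, 26.2 kcal/mol at B3LYP-D3(BJ)/def2-TZVP, 25.5 kcal/mol at PBE0-D3(BJ)/def2-SVP, 25.2 kcal/mol at PBE0-D3(BJ)/def2-TZVP and 27.4 kcal/mol at ωB97M-V/def2-TZVP.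

Solvent comes last. Going from the gas phase to the SMD (solvation model based on density) continuum model of toluene at B3LYP-D3(BJ)/def2-SVP, in electronic energy, moves the barrier, counted from the reactant at its lowest located minimum, by 0.8 kcal/mol, which counts as about the same. Then going from the gas phase to the SMD (solvation model based on density) continuum model of acetonitrile at B3LYP-D3(BJ)/def2-SVP, in electronic energy, lowers the barrier, counted from the reactant at its lowest located minimum, by 1.3 kcal/mol.

Where does the step lead? I note a reaction energy in electronic energy between the minima at the two ends of the path at ωB97M-V/def2-TZVP//B3LYP-D3(BJ)/def2-SVP in the gas phase that comes to -12.8 kcal/mol. The blind forecast of -22.0 kcal/mol for the reaction energy in electronic energy between the separate, relaxed molecules of the two sides at ωB97M-V/def2-TZVP//B3LYP-D3(BJ)/def2-SVP in the gas phase was 9.2 kcal/mol too low.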